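Notes to self on this step: `O=C(C(F)(F)F)[C:2]1=[CH:4][CH2:1][O:7][C:5](=O)[CH2:3]1>>O=[C:5]=[O:7].O=C(C(F)(F)F)[C:2](=[CH2:3])[CH:4]=[CH2:1]`.

The forecaster thought of this six-membered unsaturated lactone as a ring that would expel carbon dioxide and leave a conjugated diene. Reading the drawing: the ring runs O7, C5, C3, C2, C4, C1 and back to O7, with C5 carrying the carbonyl oxygen and C2 carrying the trifluoroacetyl group. C3-C5 breaks and C1-O7 breaks. C2-C4 drops to a single bond, while C3-C2 and C4-C1 rise to double bonds and O7-C5 rises to a double bond in the carbon dioxide.

The step drawn here, read from left to right, is a retro-hetero-Diels-Alder loss of carbon dioxide from a 3,6-dihydro-2-pyranone to a diene.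

The forecaster reasoned that a cyclic six-electron transition state and the release of a small gas molecule would help the step along. The forecaster thought the trifluoroacetyl group on C2 would conjugate with the emerging diene. The forecaster argued that this should stabilise the product side and pull the barrier down somewhat relative to an unsubstituted lactone. The forecaster inferred one figure for the free-energy barrier from these points.

The forecaster reasoned that the two bonds should break unevenly. C1-O7 was thought to be the polar bond, and breaking it toward a carboxylate-like oxygen should be the easier direction. C1-O7 should therefore be the more stretched at the transition state, and C3-C5 should trail it somewhat. The forecaster judged that both bonds would be partly broken and the ring's bonding partly reorganised. It reasoned that the transition state should be central despite a strongly favourable free energy.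

Now the calculation. The level is ωB97M-V/def2-TZVP//B3LYP-D3(BJ)/def2-SVP in the gas phase and the energies are given in free energy (harmonic, 1 atm), unless something else is named; a barrier is counted from the reactant at its lowest located minimum. Across the whole step the calculation has a reaction energy in free energy (harmonic, 1 atm) between the separate, relaxed molecules of the two sides at ωB97M-V/def2-TZVP//B3LYP-D3(BJ)/def2-SVP in the gas phase that comes to -7.7 kcal/mol. The climb to the saddle point is a 50.3 kcal/mol barrier in free energy (harmonic, 1 atm) above the reactant at its lowest located minimum at ωB97M-V/def2-TZVP//B3LYP-D3(BJ)/def2-SVP in the gas phase. The blind forecast of 33.0 kcal/mol for the barrier in free energy (harmonic, 1 atm) above the reactant at its lowest located minimum at ωB97M-V/def2-TZVP//B3LYP-D3(BJ)/def2-SVP in the gas phase was 17.3 kcal/mol too low.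

That saddle point carries a single imaginary frequency of 612i cm-1. On the carbon-carbon side the path opens with C3-C5 measuring 1.52 Å at the reactant end of the path and arrives at C3-C5 measuring 1.80 Å at the transition state. The forecast of 2.05 Å for C3-C5 was 0.25 Å too long. For the carbon-oxygen bond, the calculation pairs C1-O7 measuring 1.42 Å at the reactant end of the path with C1-O7 measuring 2.16 Å at the transition state. The forecast of 2.25 Å for C1-O7 was 0.09 Å too long, which counts as a hit.

How far have the bonds come electronically? The charges are IAO charges and the bond orders are of Wiberg's kind, in the IAO basis, at B3LYP-D3(BJ)/def2-SVP. The two breaking bonds show a C3-C5 bond order of 0.57 at the transition state and a C1-O7 bond order of 0.30. Around the ring the structure has a C3-C2 bond order of 1.29, a C4-C1 bond order of 1.49 and an O7-C5 bond order of 1.52. Next to them stands a C2-C4 bond order of 1.37. The path has a single stage. Along the path C1-O7 changes before C3-C5. C3-C5 has covered 41% of the way to its product bond order at the transition state, and C1-O7 has covered 69% of the way to its product bond order. On average the two breaking bonds stand at 55% of their change in bond order, with a synchronicity of 0.74 at the transition state. The blind forecast that the transition state would be central holds: the transition state is central.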